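The bonds that have to be made and broken are read off the drawn reaction, `C[C:4]1(C)C[C:9]1(N)[O:3][C:6](=O)O>>C[C:4](C)(C[C:9](N)=[O:3])[C:6](=O)O`. A carbon-carbon bond forms, a carbon-carbon bond breaks, a carbon-oxygen bond breaks and a carbon-oxygen single bond becomes a double bond: this pattern the step shares with the other members of its class, steps that start from one molecule, all from two public data sets, all recomputed at one level. In the steps of one class the same bonds change and the same ones share an atom; the members have at most 10 non-hydrogen atoms.

The reactant is a single molecule built on a three-membered carbon ring, whose members are C4, C9 and an unlabelled methylene carbon. C4 carries two methyl groups. C9 carries an amino group and the oxygen O3, and it bears no hydrogen. O3 links C9 to C6, the central carbon of a hydrogen carbonate group, and C6 bears a doubly bonded oxygen and a hydroxyl group besides. The molecule is thus a monoester of carbonic acid, with the ring carbon C9 on the ester oxygen. C4 and C6 stand three bonds apart, along the chain through C9 and O3. The ring bond C9-C4, which joins the two substituted ring carbons, breaks, and the three-membered ring opens. C6-O3 breaks in the same step, and C4-C6 forms. O3 stays on C9, and C9-O3 rises to a double bond. At the saddle point, the reacting atoms C4, C6, O3 and C9 form a ring of four atoms. The product is an open chain with two new functions: C4 now bears a carboxylic acid group through the new bond to C6, and C9 is now the carbonyl carbon of a primary amide.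

One level throughout, B3LYP-D3(BJ)/def2-SVP, gas phase, geometries and harmonic frequencies included; in this class one molecule passes through the saddle point; each barrier is taken from the minimum at the reactant end of the path. To the electronic barrier is added the change in zero-point energy, the energy that a molecule's vibrations keep even at absolute zero. A correction of -2.1 kcal/mol leads from this step's barrier of 52.3 kcal/mol in electronic energy to 50.2 kcal/mol with zero-point energy. 101 steps of the class are counted: their median correction is -3.2 kcal/mol, and four of five run from -4.4 kcal/mol to -2.2 kcal/mol; this step's correction lies over that range. An estimate for a further step of the class: its electronic barrier with 3.2 kcal/mol taken off, give or take 1.2 kcal/mol; at least four counted steps in five bear that out. The rule's answer for this step is 49.1 kcal/mol, the calculated barrier 50.2 kcal/mol; they part by 1.1 kcal/mol: inside the margin; the margin is the greater distance from the median to an end of the range, so a step past the end nearer the median may still fall inside it.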